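Reaction as drawn: `C/[N:6]=[CH:9]/[O:3][c:5]1ccc(-c2ccccc2)cn1>>C[N:6]([CH:9]=[O:3])[c:5]1ccc(-c2ccccc2)cn1`. Groups on the reacting atoms, starting at the nitrogen end: N6 carries a methyl group and is double-bonded to C9. C9 carries one hydrogen and a single bond to O3, so the chain from the methyl carbon runs through N6 and C9 to O3 with no further substituent on it. O3 is the link to the ring: it sits on C5, a carbon of a pyridine ring. C5 has the ring nitrogen as one direct neighbour and a ring carbon bearing a hydrogen as the other, and no group stands on either of them. The phenyl group sits on the ring carbon opposite C5, joined to it by a single bond. Note for later: one molecule goes in and one comes out, with the atoms of the reactant rearranged, so this is an isomerisation. The pyridine ring migrates from oxygen to nitrogen: C5-N6 forms and C5-O3 breaks. Within the chain, C9-N6 drops to a single bond and O3-C9 rises to a double bond. What comes out is a formamide: N6 now has three single bonds, to the methyl carbon, C9 and C5, and O3 is bound to C9 alone.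

We have computed 36 reactions of this reaction's class ourselves and counted them into a card (the numbers of one class's reactions, counted together); as drawn, each of them is a Chapman rearrangement; these reactions all start from an aryl or pyridin-2-yl N-methylimidate, a phenyl acetimidate with an aryl or furyl group on nitrogen, or phenyl N-(3-methoxyphenyl)formimidate, with a second aromatic ring on the imidoyl carbon, on the ring that shifts or on nitrogen. The setting: electronic energy, ωB97M-V/def2-TZVP//B3LYP-D3(BJ)/def2-SVP, the gas phase; a barrier is measured from the minimum at the reactant end of the path. From 39.4 kcal/mol to 44.5 kcal/mol run the middle eight tenths of the card's barriers; the median of all is 41.0 kcal/mol. For a member left out, the estimate by the others' median lies 1.8 kcal/mol from its calculated barrier on the mean; it comes within two kcal/mol for 53% of the members. The estimate for this reaction is 41.2 kcal/mol: the median of the members beside it. Computed for this reaction itself, the barrier is 39.7 kcal/mol. Of the card's barriers eight in ten fill a range, and this one lies inside it. 1.5 kcal/mol too high: so the estimate came out, a miss about as large as the card's mean error of 1.8 kcal/mol. At the saddle point, C5-N6 measures 1.81 Å to 1.89 Å in eight of ten of the card's reactions, 1.83 Å by the card's estimate and 1.84 Å in the calculation; C5-O3 measures 1.69 Å to 1.79 Å in eight of ten of the card's reactions, 1.70 Å by the card's estimate and 1.72 Å in the calculation.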